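Student: Which bonds change when these two partners meet, and how high is the barrier?

Tutor: Start with the ring of reacting atoms at the transition state: it has five atoms, and each of them carries a label in the reaction as drawn: `COC(=O)[N-:2]/[N+:1](C)=[N:3]/C.C[Se][CH:4]=[CH2:7]>>COC(=O)[N:2]1[N:1](C)[N:3](C)[CH2:7][C@H:4]1[Se]C`. Now read the partners one at a time. The one on the left, `C/[N:3]=[N+:1](\C)[N-:2]C(=O)OC`, is an open chain of three nitrogens. N1 stands in the middle, bears a methyl group and has the formal positive charge. N3, at one end, also bears a methyl group and is joined to N1 by a double bond. N2, at the other end, has the formal negative charge and bears the methoxycarbonyl group. The other partner, `[CH2:7]=[CH:4][Se]C`, is methyl vinyl selenide. Its carbon-carbon double bond joins C4, which bears the selenium with its methyl group, to C7, the methylene end.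

Next, see what the drawn product demands. In `COC(=O)[N:2]1[C@H:4]([Se]C)[CH2:7][N:3](C)[N:1]1C` the three nitrogens and the two carbons are closed into a saturated ring of five atoms, and no formal charge remains. Go round that ring: N2 is bonded to N1 and C4, N1 to N3, N3 to C7, and C7 back to C4. Two bonds form, then: N3-C7 and N2-C4. Each end of the chain takes one alkene carbon, so the selenium group stands on the ring carbon beside N2, the nitrogen with the methoxycarbonyl group. N3-N1 drops to a single bond, and C7-C4 drops to a single bond. C4 now holds four different groups: N2, C7, the selenium and a hydrogen.

Now for the height of the barrier. Each number in a solvent rests on single points at the gas-phase geometries, in electronic energy at B3LYP-D3(BJ)/def2-SVP, and is set against the gas phase; the barrier is counted from the complex of the two partners; up to 0.5 kcal/mol counts as about the same. For this exo saddle point the calculation finds a barrier of 18.5 kcal/mol in the gas phase. With the conductor-like model, acetonitrile lowers the barrier by 0.8 kcal/mol; toluene lowers it by 0.4 kcal/mol: the second counts as about the same as in the gas phase. With SMD, acetonitrile lowers the barrier by 1.2 kcal/mol; toluene lowers it by 1.0 kcal/mol. The two continuum models part most for toluene: SMD gives a barrier 0.6 kcal/mol lower than the conductor-like model. Charges are IAO charges. The labelled atoms are the chain nitrogens N1, N2 and N3 and the alkene carbons C4 and C7: at them N3-C7 and N2-C4 form, N3-N1 and C7-C4 drop to a single bond, and N1-N2 is drawn single on both sides. The labelled atoms bear 0.29 e less charge, whatever its sign, at the transition state than at the reactant end of the path. Of every 100 steps computed alike whose labelled atoms bear over 0.10 e less charge, signs aside, at the transition state, acetonitrile in the conductor-like model lowers the barrier in 31, leaves it about the same in 35 and raises it in 34: this step is one of the 31 with the lower barrier; in SMD acetonitrile lowers this step's barrier.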